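`Fc1ccc([C:7]#[N+:5][O-:1])cc1.C/[CH:4]=[CH:9]/C=O>>C[C@@H:4]1[C:7](c2ccc(F)cc2)=[N:5][O:1][C@H:9]1C=O`

`CC(C)[C:7]#[N+:5][O-:1].C/[CH:4]=[CH:9]/C=O>>CC(C)[C:7]1=[N:5][O:1][C@@H:9](C=O)[C@@H:4]1C`

One class holds both reactions shown: taken from left to right as drawn, either one is a 1,3-dipolar cycloaddition of a nitrile oxide to an alkene.

Same on the left of both the 4-fluorophenyl member and the isopropyl member: the alkene, with a methyl group on C4 and an aldehyde group on C9, drawn trans about C4-C9. Its partner in each case is a nitrile oxide, the chain C7, N5, O1, drawn with a triple bond C7-N5, a plus charge on N5 and a minus charge on O1.

On the right of each stands one neutral molecule holding a ring of five atoms. Ring order: O1, N5, C7, C4, C9. New on the right, in both members: C7-C4 and O1-C9, so two bonds form. Gone: one of the three bonds drawn between C7 and N5, and a double bond stands there on the right. C4-C9 drops to a single bond. The two formal charges are gone too. C4 and C9 are drawn as stereocentres on the right.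

The one changed group sits on C7. It is a 4-fluorophenyl ring in the 4-fluorophenyl member, with the fluorine on the ring carbon opposite the one bonded to C7. It is an isopropyl group in the isopropyl member, bonded through its central carbon. On both sides the group is directly on an atom whose bonds change: on the left C7 is the carbon end of the nitrile oxide, and on the right it is the ring carbon bearing the double bond to N5 and the new bond to C4.

Gas phase and electronic energy are common to the four reaction energies; the same structures, those optimised at B3LYP-D3(BJ)/def2-SVP, are used at both levels; lower means further towards the negative; at 1.0 kcal/mol or less apart, two reaction energies are too close to call; right-hand side less left-hand side, taken between the separate, relaxed molecules of the two sides: that is either member's reaction energy.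

Taken at B3LYP-D3(BJ)/def2-SVP, the reaction energy is -37.6 kcal/mol in the 4-fluorophenyl member's case and -37.1 kcal/mol in the isopropyl member's; the two differ by 0.5 kcal/mol: too close to call.

At ωB97M-V/def2-TZVP the reaction energy of the 4-fluorophenyl member is -45.3 kcal/mol and that of the isopropyl member -44.2 kcal/mol; the difference comes to 1.1 kcal/mol, and the lower value belongs to the 4-fluorophenyl member.

The isopropyl member's reaction energy less the 4-fluorophenyl member's equals the energy of an exchange on paper, in which the isopropyl member's reaction runs forwards and the 4-fluorophenyl member's backwards.

The step from B3LYP-D3(BJ)/def2-SVP to ωB97M-V/def2-TZVP changes the reaction energy of the 4-fluorophenyl member by -7.7 kcal/mol and that of the isopropyl member by -7.1 kcal/mol: the difference goes from +0.5 kcal/mol to +1.1 kcal/mol, a change of 0.6 kcal/mol.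

Within the class (865 counted pairs from 961 reactions), by size, reaction energies shift by 7.1 kcal/mol in the median and differences change by 0.5 kcal/mol; eight in ten differences change by no more than 1.1 kcal/mol; of 624 pairs with a lower member at B3LYP-D3(BJ)/def2-SVP, that member is still the lower at ωB97M-V/def2-TZVP in 542, the other one in none, and the call is too close in 82; the pairs counted for the class include this pair.

If a further pair from the class is to be judged, the difference at B3LYP-D3(BJ)/def2-SVP is kept as the estimate at ωB97M-V/def2-TZVP, with 1.1 kcal/mol either way covering eight cases out of ten; the lower member stays the lower in 542 of 624 pairs that can be ranked; single reaction energies are shifted at least twice as much, 7.1 kcal/mol against 0.5 kcal/mol in the median; whether either level is right in itself, these counts do not say.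

For this pair the rule is off by 0.6 kcal/mol, a miss within the 1.1 kcal/mol that covers eight pairs in ten; at B3LYP-D3(BJ)/def2-SVP no lower member can be named, while at ωB97M-V/def2-TZVP the 4-fluorophenyl member lies lower.

How often such an estimate holds was counted on some computed cases of the class; for further cases it may hold less often.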